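`[CH2:1]=[CH2:6].C=[C:8]=[CH:7][CH2:5]C`

How far, and which way, does the barrier of this step differ between two levels of theory on one set of geometries, does the step go with its class, and what is to be allowed for on a next step of that class?

Ethene, which bears hydrogens alone on C1 and C6, meets an allene whose C7 carries one hydrogen and an ethyl group: `[CH2:1]=[CH2:6].C=[C:8]=[CH:7][CH2:5]C>>C=[C:8](/[CH:7]=[CH:5]\C)[CH2:6][CH3:1]`. The steps classed with this one are steps that start from two molecules, taken from a public data set and computed anew; they share one pattern of bonds with it: a carbon-carbon bond forms, a carbon-hydrogen bond forms, a carbon-hydrogen bond breaks, a carbon-carbon single bond becomes a double bond and two carbon-carbon double bonds become single bonds. Of a structure only the changing bonds, and which of them have an atom in common, decide on membership; 10 non-hydrogen atoms is the largest member's size.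

In the allene, C8 is the central carbon, doubly bonded to C7 and to a terminal methylene group. C5, the methylene carbon of the ethyl group, stands next to C7 and bears H5, a second hydrogen and the methyl group. Two bonds form and one breaks. C6-C8 forms between an ethene carbon and the central allene carbon. The C5-H5 bond breaks, and the C1-H5 bond forms at the other ethene carbon. C6-C1 drops to a single bond, C8-C7 drops to a single bond and C7-C5 rises to a double bond. At the saddle point the reacting atoms C1, C6, C8, C7, C5 and H5 form a ring of six atoms. New in the product are an ethyl group on C8, whose C1 bears the former H5 as a methyl carbon, and the C7-C5 double bond, with C8 and the methyl group drawn cis across it.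

Geometries from B3LYP-D3(BJ)/def2-SVP; on them electronic energies in the gas phase, barriers from the separated molecules. The barrier of this step: 31.5 kcal/mol at M06-2X/def2-TZVP; 32.6 kcal/mol at ωB97M-V/def2-TZVP; the move, +1.1 kcal/mol. That move has a median of +1.1 kcal/mol in its class (41 steps computed alike) and runs from +0.5 kcal/mol to +1.5 kcal/mol in eight of ten: this step lies inside that span. For a next step of this class computed alike, add the class's median to its barrier at M06-2X/def2-TZVP and allow 0.6 kcal/mol either way for the barrier at ωB97M-V/def2-TZVP: of the steps counted, eight of ten or more bear that out. This step's own barriers, 31.5 kcal/mol at M06-2X/def2-TZVP and 32.6 kcal/mol at ωB97M-V/def2-TZVP, differ by 1.1 kcal/mol; the class's median added gives a sum of 32.6 kcal/mol, 0.0 kcal/mol away: within the allowance. This step belongs to the 41 steps counted.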